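The bonds to be made and broken are read from the labelled reaction: `[CH2:1]=[N+:4]=[N-:2].O=[N+]([O-])/[CH:6]=[CH:3]/C1CC1>>O=[N+]([O-])[C@@H:6]1[N:2]=[N:4][CH2:1][C@H:3]1C1CC1`. As drawn, from left to right, this step is a 1,3-dipolar cycloaddition of a diazo compound to an alkene. The left side holds two molecules. One is diazomethane, a chain of three heavy atoms: the methylene carbon C1 is doubly bonded to N4, and N4 is doubly bonded to N2. As drawn, N4 bears a formal positive charge and N2 a formal negative charge, and C1 carries two hydrogens. The other molecule is an alkene with a double bond between C6 and C3. C6 bears one hydrogen and a nitro group; C3 bears one hydrogen and a cyclopropyl group, a three-membered ring without labels. The drawing places the nitro and cyclopropyl groups trans across the double bond. The nitro group carries its own formal charges, and these are the same on both sides of the arrow. Two bonds form, each joining one molecule to the other. C1-C3 forms between the methylene carbon and the alkene carbon bearing the cyclopropyl group. N2-C6 forms between the end nitrogen and the alkene carbon bearing the nitro group. No bond breaks. C1-N4 drops to a single bond. C3-C6 drops to a single bond. Between N4 and N2 the drawing shows a double bond on both sides of the arrow. The new product is a five-membered ring closed by C1-C3 and N2-C6, with two adjacent ring nitrogens that no longer bear formal charges, and with C6 and C3 as stereocentres of defined configuration. B3LYP-D3(BJ)/def2-SVP for energies, geometries and harmonic frequencies alike, ideal gases at 298.15 K and 1 atm each; in this class two molecules meet at the saddle point, and barriers count from the separated molecules. From electronic to Gibbs free energy a barrier adds three changes: zero-point energy, thermal enthalpy, and entropy times minus the temperature. A correction of +13.7 kcal/mol leads from 8.0 kcal/mol in electronic energy to 21.7 kcal/mol in free energy. Two molecules become one unit at the saddle point, so free motion turns into vibration: the entropy term alone comes to +12.7 kcal/mol. 641 reactions counted for the class: a median correction of +14.4 kcal/mol, four in five between +13.4 kcal/mol and +15.5 kcal/mol; here it lies inside that range. Adding 14.4 kcal/mol to the electronic barrier of each of these reactions gave the one in free energy to within 1.1 kcal/mol in at least four cases in five: the margin to keep. For this reaction the sum is 22.4 kcal/mol, the computed barrier 21.7 kcal/mol: a gap of 0.7 kcal/mol, inside the margin.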